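Student: Can you walk me through this step, starting from the two structures?

Tutor: Gladly, and the drawing comes first: `O=[C:7]=[CH2:1].COC[C:5]#[CH:2]>>COC[C:5]1=[CH:2][C:7](=O)[CH2:1]1`. Start with what sits on the reacting atoms. C7 is the middle carbon of the ketene: it carries the oxygen and is doubly bonded to C1, a methylene end. C2 is the terminal carbon of the alkyne and bears one hydrogen. C5 stands across the triple bond from C2, and it carries a methylene group that leads on to a methoxy group. As drawn, from left to right, this step is a [2+2] cycloaddition of a ketene with an alkyne to a cyclobutenone. The product as drawn holds a four-membered ring. Two bonds form, C1-C5 and C7-C2. Walking round that ring you pass C5, C2, C7 and C1. C1-C7 drops to a single bond, and C2-C5 goes from the triple bond of the alkyne to the double bond of the ring. The oxygen stays on C7 as a carbonyl group, C2 keeps its hydrogen, and the side chain stays on C5.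

Now the conventions for what comes next. The level is B3LYP-D3(BJ)/def2-SVP in the gas phase and the energies are given in electronic energy, unless something else is named; a barrier is counted from the complex of the two partners. Bond orders are Wiberg bond orders in the IAO basis.

Keep your eye on C1-C5 and C7-C2 along the way. 1% into the stretch of the path in which the bonds change, the electronic energy at B3LYP-D3(BJ)/def2-SVP in the gas phase stands at 10.6 kcal/mol above the complex of the two partners; C1-C5 is 2.90 Å long (bond order 0.01), C7-C2 is 2.31 Å long (0.10).

How high is the barrier? In the calculation the climb comes out as a barrier in electronic energy above the complex of the two partners at B3LYP-D3(BJ)/def2-SVP in the gas phase that comes to 26.5 kcal/mol. Beside it stands a barrier in electronic energy above the complex of the two partners at ωB97M-V/def2-TZVP//B3LYP-D3(BJ)/def2-SVP in the gas phase that comes to 32.5 kcal/mol.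

Where does the transition state lie? The transition state lies at 43% of the stretch of the path in which the bonds change. Judged by how far the bond changes have come, the transition state is central.

Do C1-C5 and C7-C2 change together, or one after the other? Along the path C7-C2 changes before C1-C5. Along the path the bonds change in one stage.

At the transition state, which of C1-C5 and C7-C2 has come further? At the transition state, C7-C2 is further along than C1-C5.

At what point is each of them half changed? C7-C2 is half changed at 32% of the stretch of the path in which the bonds change, and C1-C5 is half changed at 57% of that stretch.

Look once more at the pair C1-C5 and C7-C2. 49% into the stretch of the path in which the bonds change, the electronic energy at B3LYP-D3(BJ)/def2-SVP in the gas phase stands at 25.9 kcal/mol above the complex of the two partners; C1-C5 is 2.46 Å long (bond order 0.38), C7-C2 is 1.60 Å long (0.77).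

At 49% of that stretch the path is not yet at its end: the energy there lies 64.9 kcal/mol above the minimum at the product end of the path. The calculation gives a -39.0 kcal/mol reaction energy in electronic energy between the minima at the two ends of the path at B3LYP-D3(BJ)/def2-SVP in the gas phase.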